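Three bonds change in this step, two that form and one that breaks, and the drawing names them: `CO[Si:9]C.CC(C)[SiH3:7]>>CO[Si@H:9](C)[SiH2:7]C(C)C`. Si9-Si7 forms, Si9-H7 forms, and Si7-H7 breaks.

On the left, Si9 carries two substituents, the methoxy oxygen and a methyl carbon. Si7 carries an isopropyl group and three hydrogens, and H7 is one of those three. On the right, Si9 carries four substituents: the same oxygen, the same methyl carbon, Si7 and the former H7. Si7 keeps its isopropyl group and the other two hydrogens. As drawn, from left to right, this step is an insertion of a silylene into the Si-H bond of a hydrosilane.

How high is the saddle point between these structures? From which starting point is that height counted? Does the number move when the same geometries are treated at other levels? And where does the step lead?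

The height needs a convention. What follows is electronic energy at ωB97M-V/def2-TZVP on geometries from B3LYP-D3(BJ)/def2-SVP in the gas phase, with each barrier counted from the separated molecules, wherever nothing else is named. On that footing the calculation gives a barrier that comes to 8.7 kcal/mol above the separated molecules, in electronic energy at ωB97M-V/def2-TZVP//B3LYP-D3(BJ)/def2-SVP in the gas phase.

That number takes the two molecules apart as its zero. The two partners also form a complex, and this minimum is a starting point of its own. From there the same saddle point has a barrier that comes to 11.5 kcal/mol above the complex of the two partners, in electronic energy at ωB97M-V/def2-TZVP//B3LYP-D3(BJ)/def2-SVP in the gas phase. How far apart do the two zeros lie in the energies of the optimisation itself? Counted from the complex of the two partners the barrier in electronic energy at B3LYP-D3(BJ)/def2-SVP in the gas phase is 4.1 kcal/mol higher than counted from the separated molecules. The depth of the complex is no sharp number here: in a double-zeta basis close partners borrow each other's basis functions, and that lowers both the complex and the transition state by a few kcal/mol against the separated molecules.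

Now the geometries stay fixed and the method behind the energy changes. Which values appear? With the saddle point and the minima on both sides kept as optimised at B3LYP-D3(BJ)/def2-SVP, the barrier in electronic energy above the separated molecules in the gas phase comes to 8.8 kcal/mol at B3LYP-D3(BJ)/def2-SVP, 9.7 kcal/mol at M06-2X/6-31G(d), 8.3 kcal/mol at ωB97X-D/def2-SVP and 8.7 kcal/mol at ωB97M-V/def2-TZVP.

How far do these values shift? Two comparisons come next. In electronic energy in the gas phase, the change from B3LYP-D3(BJ)/def2-SVP to M06-2X/6-31G(d)//B3LYP-D3(BJ)/def2-SVP moves the barrier, counted from the separated molecules, by 0.9 kcal/mol: the two values count as about the same. The second comparison takes the same form. In electronic energy in the gas phase, the change from B3LYP-D3(BJ)/def2-SVP to ωB97X-D/def2-SVP//B3LYP-D3(BJ)/def2-SVP moves the barrier, counted from the separated molecules, by 0.5 kcal/mol: the two values count as about the same.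

That leaves the far end of the path, where Si9 carries all four of its substituents. The step shows a reaction energy that comes to -36.1 kcal/mol between the minima at the two ends of the path, in electronic energy at B3LYP-D3(BJ)/def2-SVP in the gas phase. The step also shows a reaction energy that comes to -35.5 kcal/mol between the minima at the two ends of the path, in electronic energy at ωB97M-V/def2-TZVP//B3LYP-D3(BJ)/def2-SVP in the gas phase.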